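`C[Si](C)(C)[N:6]=[N+:4]=[N-:3].C/[CH:8]=[CH:1]\OC(F)(F)F`

Let us begin with the ring of five reacting atoms at the saddle point, N6, N4, N3, C8 and C1, and put the reaction on the board: `C[Si](C)(C)[N:6]=[N+:4]=[N-:3].C/[CH:8]=[CH:1]\OC(F)(F)F>>C[Si](C)(C)[N:6]1[N:4]=[N:3][C@H:8](C)[C@@H:1]1OC(F)(F)F`.

As drawn, from left to right, this step is a 1,3-dipolar cycloaddition of an azide to an alkene.

The azide carries a trimethylsilyl group on N6. The alkene carries a methyl group on C8 and a trifluoromethoxy group on C1. Two bonds form, N6-C1 and N3-C8. C1-C8 drops to a single bond, and N6-N4 drops to a single bond. The drawn product has a five-membered ring of three nitrogen atoms and two carbon atoms.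

We locate the saddle point and the minima on both sides at B3LYP-D3(BJ)/def2-SVP, in the gas phase. Every other level we meet today is a single point on those geometries. So what is open? How high does the saddle point stand, what energy does the whole step carry, and how far does each number differ from level to level?

Unless something else is named, barriers are counted from the separated molecules and given in electronic energy, in the gas phase, at B3LYP-D3(BJ)/def2-SVP.

The saddle point comes with a barrier of 16.8 kcal/mol above the separated molecules, in electronic energy at B3LYP-D3(BJ)/def2-SVP in the gas phase. Across the whole step the calculation has a -27.0 kcal/mol reaction energy between the separate, relaxed molecules of the two sides, in electronic energy at B3LYP-D3(BJ)/def2-SVP in the gas phase.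

Now we take away the dispersion term and keep the basis set. We write down a barrier of 26.0 kcal/mol above the separated molecules, in electronic energy at B3LYP/def2-SVP//B3LYP-D3(BJ)/def2-SVP in the gas phase. The whole step comes to a -18.0 kcal/mol reaction energy between the separate, relaxed molecules of the two sides, in electronic energy at B3LYP/def2-SVP//B3LYP-D3(BJ)/def2-SVP in the gas phase. At B3LYP-D3(BJ)/def2-SVP, in electronic energy, the D3(BJ) dispersion term lowers the barrier, counted from the separated molecules, by 9.2 kcal/mol.

Next we restore the dispersion term and change the basis set. The saddle point now carries a barrier of 22.9 kcal/mol above the separated molecules, in electronic energy at B3LYP-D3(BJ)/def2-TZVP//B3LYP-D3(BJ)/def2-SVP in the gas phase. For the whole step we note a -18.6 kcal/mol reaction energy between the separate, relaxed molecules of the two sides, in electronic energy at B3LYP-D3(BJ)/def2-TZVP//B3LYP-D3(BJ)/def2-SVP in the gas phase. Set against B3LYP-D3(BJ)/def2-SVP, B3LYP-D3(BJ)/def2-TZVP//B3LYP-D3(BJ)/def2-SVP raises the barrier, counted from the separated molecules, by 6.1 kcal/mol; both barriers are in electronic energy in the gas phase.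

Three levels remain, all on that same basis set, and we take them one functional after another. The first of them brings a barrier of 22.2 kcal/mol above the separated molecules, in electronic energy at PBE0-D3(BJ)/def2-TZVP//B3LYP-D3(BJ)/def2-SVP in the gas phase. Beside it we write a -26.8 kcal/mol reaction energy between the separate, relaxed molecules of the two sides, in electronic energy at PBE0-D3(BJ)/def2-TZVP//B3LYP-D3(BJ)/def2-SVP in the gas phase. Set against B3LYP-D3(BJ)/def2-SVP, PBE0-D3(BJ)/def2-TZVP//B3LYP-D3(BJ)/def2-SVP raises the barrier, counted from the separated molecules, by 5.4 kcal/mol; both barriers are in electronic energy in the gas phase.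

The second brings a barrier of 23.6 kcal/mol above the separated molecules, in electronic energy at ωB97M-V/def2-TZVP//B3LYP-D3(BJ)/def2-SVP in the gas phase. Its entry for the whole step is a -29.3 kcal/mol reaction energy between the separate, relaxed molecules of the two sides, in electronic energy at ωB97M-V/def2-TZVP//B3LYP-D3(BJ)/def2-SVP in the gas phase. Set against B3LYP-D3(BJ)/def2-SVP, ωB97M-V/def2-TZVP//B3LYP-D3(BJ)/def2-SVP raises the barrier, counted from the separated molecules, by 6.8 kcal/mol; both barriers are in electronic energy in the gas phase.

The third brings a barrier of 26.8 kcal/mol above the separated molecules, in electronic energy at ωB97X-D/def2-TZVP//B3LYP-D3(BJ)/def2-SVP in the gas phase. The step here has a -25.2 kcal/mol reaction energy between the separate, relaxed molecules of the two sides, in electronic energy at ωB97X-D/def2-TZVP//B3LYP-D3(BJ)/def2-SVP in the gas phase. Set against B3LYP-D3(BJ)/def2-SVP, ωB97X-D/def2-TZVP//B3LYP-D3(BJ)/def2-SVP raises the barrier, counted from the separated molecules, by 10.0 kcal/mol; both barriers are in electronic energy in the gas phase.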